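In `C[C:7]1=[C:6](C=O)[C@@H:11]2[C:8](=O)[O:10][C@H:9]1[CH:3]=[CH:2]2>>O=[C:8]=[O:10].C[c:7]1[cH:9][cH:3][cH:2][cH:11][c:6]1C=O`, the bonds to break are C11-C8 and C9-O10, and no bond has to be made between atoms that are unbonded on the left. As drawn, from left to right, this step is a retro-Diels-Alder loss of carbon dioxide from the bicyclic adduct of a 2-pyrone and an alkyne. The reactant `C[C:7]1=[C:6](C=O)[C@H:11]2[CH:2]=[CH:3][C@@H:9]1[O:10][C:8]2=O` is a bicyclic lactone in which two bridgehead carbons, C9 and C11, each carrying one hydrogen, are joined by three bridges of two atoms each. Each pair of bridges closes a six-membered ring. One bridge is the ester unit, with C8 bonded to C11 and O10 bonded to C9; C8 also carries a carbonyl oxygen. The second bridge is the C2-C3 double bond, with C2 on C11 and C3 on C9. The third is the C6-C7 double bond, with C6 on C11 and C7 on C9; C6 bears a formyl group and C7 a methyl group. One product is carbon dioxide, `O=[C:8]=[O:10]`, in which C8 is bonded to its two oxygens alone, and O10-C8 rises to a double bond. The other product, `C[c:7]1[cH:9][cH:3][cH:2][cH:11][c:6]1C=O`, is a benzaldehyde with a methyl group next to the formyl group. Its benzene ring consists of C6, C7, C9, C3, C2 and C11, and C9 and C11 each have one hydrogen and two ring neighbours. Both levels are run on one set of geometries, from B3LYP-D3(BJ)/def2-SVP; electronic energies in the gas phase are used throughout; by reaction energy is meant the difference between the separate, relaxed molecules of the two sides. This step's reaction energy reads -46.4 kcal/mol at B3LYP-D3(BJ)/def2-SVP and -50.9 kcal/mol at B3LYP-D3(BJ)/def2-TZVP: a shift of -4.5 kcal/mol. Within the class, over 367 counted steps, the median shift is -5.2 kcal/mol, with eight of ten between -6.1 kcal/mol and -4.8 kcal/mol; this step is among those counted and lies over that span. For a further step of this class, the class's rule gives that step's reaction energy at B3LYP-D3(BJ)/def2-TZVP as the one at B3LYP-D3(BJ)/def2-SVP less 5.2 kcal/mol, with a margin of 0.9 kcal/mol, that span's farthest reach from its median; that margin is on the change of level alone. This step by the rule: -46.4 kcal/mol less 5.2 kcal/mol comes to -51.6 kcal/mol; the value computed at B3LYP-D3(BJ)/def2-TZVP is -50.9 kcal/mol; the two values lie 0.7 kcal/mol apart, inside the margin; a step beyond the span's end nearer the median can still lie inside the margin, which is the span's longer side. B3LYP-D3(BJ)/def2-TZVP puts this step's reaction energy too low: on the same geometries ωB97M-V/def2-TZVP gives -42.5 kcal/mol.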